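The bonds that have to be made and broken in this case are named by the labels of `[BH3-:6][NH3+:8].C/[N:1]=[CH:2]/c1ccncc1>>[BH2:6][NH2:8].C[NH:1][CH2:2]c1ccncc1`. H8-N1 and H6-C2 form, H8-N8 and B6-H6 break, and C2-N1 drops to a single bond, all in the same step.

One reactant is ammonia borane, `[BH3-:6][NH3+:8]`, with a positive formal charge on N8 and a negative formal charge on B6. Each of these two atoms bears three hydrogens, and H8 and H6 are one from each set. The other reactant is the imine `C/[N:1]=[CH:2]/c1ccncc1`. Its N1 carries the methyl group, and its C2 carries one hydrogen and the pyridine ring, whose nitrogen lies opposite the ring carbon joined to C2. That ring has six atoms as drawn, and none of them is labelled.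

Reading forward from these structures, H8 passes from N8 to N1, and H6 passes from B6 to C2. Each end of the imine double bond thus receives one hydrogen, and each end of the boron-nitrogen unit gives one up. The products as drawn are `[BH2:6][NH2:8]` and `C[NH:1][CH2:2]c1ccncc1`. In the boron-nitrogen product, B6 and N8 each keep two hydrogens and bear no formal charge. In the secondary amine, N1 holds the methyl group, the former H8 and C2, while C2 holds the former H6, its original hydrogen and the pyridine ring.

How high is the barrier to this exchange of two hydrogens?

No structure was relaxed in a solvent: each number there rests on single points at the gas-phase geometries and is set against the gas phase; energies are electronic, at B3LYP-D3(BJ)/def2-SVP, the barrier counted from the complex of the two partners; 0.5 kcal/mol or less counts as about the same. For the passage of H8 and H6 the calculation gives a barrier of 18.5 kcal/mol in the gas phase. Acetonitrile raises the barrier by 5.0 kcal/mol in the conductor-like model and raises it by 5.8 kcal/mol in SMD. Toluene raises the barrier by 2.8 kcal/mol in the conductor-like model and raises it by 3.2 kcal/mol in SMD. In the conductor-like model the barrier comes out 2.2 kcal/mol higher in acetonitrile than in toluene. By charge is meant the IAO charge.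

The named atoms are N1 and C2 of the imine, B6 and N8 of ammonia borane, and the hydrogens H8 and H6; at them H8-N1 and H6-C2 form, H8-N8 and B6-H6 break, and C2-N1 drops to a single bond, while B6-N8 is drawn as a single bond on both sides. Signs aside, the named atoms bear about as much charge at the transition state as at the reactant end of the path. In every 100 steps computed alike whose named atoms bear about as much charge, signs aside, at the transition state, acetonitrile in the conductor-like model lowers the barrier in 51, raises it in 16 and leaves it about the same in 33: this step belongs to the 16 with the higher barrier; in SMD acetonitrile raises this step's barrier.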